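Look at the board with me: `C[CH:1]=[N+:5]=[N-:4].Fc1cc(F)cc(C[C:9]#[CH:3])c1>>C[C@@H:1]1[N:5]=[N:4][C:9](Cc2cc(F)cc(F)c2)=[CH:3]1`. The forecaster's first thought was that the methyl group on C1 should make this dipole more reactive.

The step drawn here, read from left to right, is a 1,3-dipolar cycloaddition of a diazo compound to an alkyne. Partner A is `C[CH:1]=[N+:5]=[N-:4]`, which bears C1, N4 and N5, and partner B is `[CH:3]#[C:9]Cc1cc(F)cc(F)c1`, which bears C3 and C9.

Now read the drawing yourself. What has to happen? Two bonds form, C1-C3 and N4-C9, and they close a ring of five atoms: C1, N5, N4, C9 and C3. C1-N5 drops to a single bond. C3-C9 is drawn triple on the left and double on the right. C1 keeps its methyl group and its hydrogen, and C9 keeps the benzyl arm with its two fluorines.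

Put yourself where the forecaster stood, with no number in hand. What about the alkyne? The forecaster judged the alkyne to be unactivated. It reasoned that the benzyl arm would donate only weakly. The fluorines on the distant ring would barely reach the reacting carbons. The forecaster inferred a figure for the barrier above the weakly bound complex of the two partners from that pairing.

And the transition state? The forecaster reasoned that it should come early because the alkyne was unactivated, but that reason is mistaken: a less reactive partner tends, if anything, to make a transition state later. On the forecaster's view, both forming bonds should still be long. The forecaster thought that the main interaction would be donation from the diazo carbon into the alkyne. The bond from N4 to C9 should therefore stand appreciably longer than the bond from C1 to C3, and the forecaster assumed a figure for each.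

Now you can turn to the calculation. Start with the orbitals that each partner brings. The computed structures place the HOMO of partner A at -5.7 eV at B3LYP-D3(BJ)/def2-SVP and the LUMO of partner A at -1.2 eV at B3LYP-D3(BJ)/def2-SVP. Across the board stand the HOMO of partner B at -7.0 eV at B3LYP-D3(BJ)/def2-SVP and the LUMO of partner B at -0.7 eV at B3LYP-D3(BJ)/def2-SVP. Pair them crosswise: the gap from the HOMO of partner A to the LUMO of partner B at B3LYP-D3(BJ)/def2-SVP, 5.0 eV, is smaller than the gap from the HOMO of partner B to the LUMO of partner A at B3LYP-D3(BJ)/def2-SVP, 5.8 eV.

How high is the climb? One convention first: unless the sentence names something else, read every energy as electronic energy at ωB97M-V/def2-TZVP on geometries from B3LYP-D3(BJ)/def2-SVP in the gas phase and every barrier as measured from the complex of the two partners. The calculation gives a 16.7 kcal/mol barrier above the complex of the two partners, in electronic energy at ωB97M-V/def2-TZVP//B3LYP-D3(BJ)/def2-SVP in the gas phase. The blind forecast of 16.0 kcal/mol for the barrier in electronic energy above the complex of the two partners at ωB97M-V/def2-TZVP//B3LYP-D3(BJ)/def2-SVP in the gas phase proved 0.7 kcal/mol too low, which counts as a hit.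

Where does the path end? It finishes at a -57.3 kcal/mol reaction energy between the minima at the two ends of the path, in electronic energy at ωB97M-V/def2-TZVP//B3LYP-D3(BJ)/def2-SVP in the gas phase. Along the path the bonds change in one stage.

Next, stop at the saddle point and take out your ruler. How long is the carbon-carbon contact? The optimised structure has C1-C3 at 2.23 Å at the transition state. The forecast of 2.20 Å for C1-C3 proved 0.03 Å too short, which counts as a hit.

And the contact on the nitrogen side? Here you find N4-C9 at 2.39 Å. The forecast of 2.60 Å for N4-C9 proved 0.21 Å too long. Hold those two lengths against C1-C3 at 1.49 Å at the product end of the path and N4-C9 at 1.44 Å.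

How far have the electrons moved by the saddle point? A word on terms: charges are IAO charges and bond orders are Wiberg bond orders in the IAO basis, at B3LYP-D3(BJ)/def2-SVP. Look at the two partners first: partner A has given up 0.11 e of charge at the transition state, and partner B has taken up 0.11 e of charge at the transition state.

Now the bonds themselves. Of those already present, the saddle point has a bond order of 1.31 for C1-N5 at the transition state, a bond order of 2.58 for C3-C9 and a bond order of 2.29 for N5-N4. For the new pair, the bond order of N4-C9 at the transition state, 0.22, is smaller than that of C1-C3, 0.30.

How far is that along the way? C1-C3 has covered 29% of the way to its product bond order at the transition state, and N4-C9 has covered 20% of the way to its product bond order. On average the two forming bonds stand at 25% of their change in bond order. The blind forecast that the transition state would be early holds: the saddle point is early.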